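`CC/[CH:3]=[N+:8](/C)[O-:5].O=C1OC[CH:6]=[CH:1]1>>CC[C@@H:3]1[N:8](C)[O:5][C@H:1]2C(=O)OC[C@@H:6]12`

`C/[CH:3]=[N+:8](/C)[O-:5].O=C1OC[CH:6]=[CH:1]1>>C[C@H:3]1[N:8](C)[O:5][C@@H:1]2C(=O)OC[C@H:6]12`

Each of the two reactions drawn here, read from left to right, is a 1,3-dipolar cycloaddition of a nitrone to an alkene.

Same in both: the alkene partner, a five-membered lactone ring made of the carbonyl carbon, the ring oxygen, a methylene carbon, C6 and C1, with the double bond between C6 and C1 and C1 attached directly to the carbonyl carbon. Also the same: the nitrone core, where C3 is double-bonded to N8, N8 carries a formal plus charge and a methyl group, and O5 is bonded to N8 with a formal minus charge. The bond changes are shared too. C3-C6 forms and O5-C1 forms, two new bonds. C3-N8 drops to a single bond, and C6-C1 drops to a single bond. No bond breaks as drawn. The one group that differs is on C3: the ethyl member has an ethyl group there, the methyl member a methyl group. C3 is an atom that gains a bond, so the varied group stands directly on a reacting atom. Each product is a bicycle: a new five-membered ring of C3, N8, O5, C1 and C6, an isoxazolidine, shares the C6-C1 bond with the lactone ring. The varied group stays on C3, and the drawn products have defined stereocentres at C3, C1 and C6.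

The two barriers have the same kind of zero: the separated molecules; the barriers are given at B3LYP-D3(BJ)/def2-SVP, in the gas phase, all of them; a gap is called only where it is larger than 1.0 kcal/mol; both kinds of energy are computed on one set of geometries, optimised at B3LYP-D3(BJ)/def2-SVP, with the harmonic frequencies from there; for the free energies every molecule counts as an ideal gas at 1 atm and 298.15 K; the free energy, unlike the electronic energy, counts that two separate molecules give up free motion to reach one saddle point.

In electronic energy the barrier is 7.8 kcal/mol for the ethyl member and 8.3 kcal/mol for the methyl member; the gap, 0.5 kcal/mol, is too close to call.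

For the ethyl member the barrier in free energy is 22.3 kcal/mol, for the methyl member it is 23.5 kcal/mol; the ethyl member's is the lower by 1.2 kcal/mol.

The barriers move by +14.5 kcal/mol for the ethyl member and by +15.2 kcal/mol for the methyl member between electronic energy and free energy; with its sign, as the methyl member's barrier less the ethyl member's, the gap reads +0.5 kcal/mol and then +1.2 kcal/mol: a move of 0.7 kcal/mol.

Over 211 counted pairs, made of 286 reactions of this class, the sizes of the moves have these medians: 14.6 kcal/mol for a barrier, 0.5 kcal/mol for a gap; for eight of ten gaps the move is 0.8 kcal/mol or less; among the 136 pairs with a called gap in electronic energy the order is the same in free energy for 116, the other way round for none and too close to call for 20; the count takes in this pair too.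

When a further pair of the class is taken up, the gap in electronic energy carries over to free energy as it is, within 0.8 kcal/mol in eight cases of ten; a barrier by itself moves by 14.6 kcal/mol in the median, at least twice as far as a gap (0.5 kcal/mol); none of these numbers says how accurate the harmonic treatment is.

This pair's gap moves by 0.7 kcal/mol, within the allowance of 0.8 kcal/mol; too close to call in electronic energy, the pair's order is called in free energy: the ethyl member has the lower barrier.

How often such an estimate holds was counted on some computed cases of the class; for further cases it may hold less often.

B3LYP-D3(BJ)/def2-SVP puts the electronic barriers too low: on the same geometries ωB97M-V/def2-TZVP gives 14.7 kcal/mol for the ethyl member and 15.6 kcal/mol for the methyl member.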